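The bicyclic lactone `O=[C:7]1[O:1][C@H:6]2[CH:11]=[CH:4][C@:9]1(C(F)(F)F)[CH:8]=[C:10]2CO` holds its reacting atoms at two bridgeheads. C9 bears the trifluoromethyl group and is bonded to the carbonyl carbon C7 of the lactone. C6 bears a hydrogen and the ring oxygen O1, and its neighbour C10 bears the hydroxymethyl group. Each bridgehead is also joined to both of the remaining carbon-carbon double bonds, C4-C11 and C8-C10. These double bonds lie in a six-membered carbocycle, and the lactone bridge spans that ring. The step is drawn as `O=[C:7]1[O:1][C@H:6]2[CH:11]=[CH:4][C@:9]1(C(F)(F)F)[CH:8]=[C:10]2CO>>O=[C:7]=[O:1].OC[c:10]1[cH:6][cH:11][cH:4][c:9](C(F)(F)F)[cH:8]1`. As drawn, from left to right, this step is a retro-Diels-Alder loss of carbon dioxide from the bicyclic adduct of a 2-pyrone and an alkyne. Two bonds break, C9-C7 and C6-O1. The bridge leaves as carbon dioxide, and the carbocycle becomes a benzene ring.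

From these structures, the forecaster reasoned that six electrons would shift around one cyclic transition state. The forecaster expected the growing benzene ring to stabilize that transition state, so the barrier should stay beneath that of a saturated bicyclic ester losing the same bridge. The trifluoromethyl group on C9 should also lower the barrier slightly. The forecaster expected a strongly favourable reaction energy from the new benzene ring and the two carbon-oxygen double bonds of carbon dioxide, and it thought the opening of the bicyclic frame would add to that gain.

What do the energies come to? The level is ωB97M-V/def2-TZVP//B3LYP-D3(BJ)/def2-SVP in the gas phase and the energies are given in electronic energy, unless something else is named; a barrier is counted from the reactant at its lowest located minimum. The calculation finds a barrier in electronic energy above the reactant at its lowest located minimum at ωB97M-V/def2-TZVP//B3LYP-D3(BJ)/def2-SVP in the gas phase that comes to 19.7 kcal/mol. The blind forecast of 26.0 kcal/mol for the barrier in electronic energy above the reactant at its lowest located minimum at ωB97M-V/def2-TZVP//B3LYP-D3(BJ)/def2-SVP in the gas phase was 6.3 kcal/mol too high. Turning to the level of theory, keeping the structures of the saddle point and of the minima on both sides as B3LYP-D3(BJ)/def2-SVP gave them, the barrier in electronic energy above the reactant at its lowest located minimum in the gas phase is 14.7 kcal/mol at B3LYP-D3(BJ)/def2-SVP, 18.4 kcal/mol at PBE0-D3(BJ)/def2-SVP, 20.0 kcal/mol at ωB97X-D/def2-SVP and 19.7 kcal/mol at ωB97M-V/def2-TZVP. In electronic energy in the gas phase, the change from B3LYP-D3(BJ)/def2-SVP to PBE0-D3(BJ)/def2-SVP//B3LYP-D3(BJ)/def2-SVP raises the barrier, counted from the reactant at its lowest located minimum, by 3.7 kcal/mol. Likewise, in electronic energy in the gas phase, the change from B3LYP-D3(BJ)/def2-SVP to ωB97X-D/def2-SVP//B3LYP-D3(BJ)/def2-SVP raises the barrier, counted from the reactant at its lowest located minimum, by 5.3 kcal/mol.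

Where does the step lead? The path closes with a reaction energy of -49.0 kcal/mol in electronic energy between the minima at the two ends of the path at ωB97M-V/def2-TZVP//B3LYP-D3(BJ)/def2-SVP in the gas phase. It also shows a reaction energy of -55.3 kcal/mol in electronic energy between the minima at the two ends of the path at B3LYP-D3(BJ)/def2-SVP in the gas phase. The step has a reaction energy of -44.5 kcal/mol in electronic energy between the separate, relaxed molecules of the two sides at ωB97M-V/def2-TZVP//B3LYP-D3(BJ)/def2-SVP in the gas phase. The blind forecast of -42.0 kcal/mol for the reaction energy in electronic energy between the separate, relaxed molecules of the two sides at ωB97M-V/def2-TZVP//B3LYP-D3(BJ)/def2-SVP in the gas phase was 2.5 kcal/mol too high.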